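`COC(=O)[CH:4]=[N+:3]=[N-:6].C[C:2]([N+](=O)[O-])=[CH2:8]`

Two bonds have to be made: C4-C2 forms and N6-C8 forms. No bond is broken outright. I start from `COC(=O)[CH:4]=[N+:3]=[N-:6]` and `C[C:2]([N+](=O)[O-])=[CH2:8]`. In the diazo compound, C4 carries the ester group and a hydrogen, and N6 is the terminal nitrogen with the formal negative charge. In the nitroalkene, C2 carries the methyl and the nitro group, and C8 is the methylene end.

I pair the ends. C4 goes to C2, N6 goes to C8. That closes a ring. C4-N3 drops to a single bond. C2-C8 drops to a single bond. I get `COC(=O)[C@H:4]1[N:3]=[N:6][CH2:8][C@@:2]1(C)[N+](=O)[O-]`, with two new stereocentres, at C4 and at C2. At the saddle point the reacting atoms C4, N3, N6, C8 and C2 form a ring of five atoms, and the ester carbonyl group is s-trans to the C4-N3 bond.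

The structures of the saddle point and of the minima on both sides were optimised at B3LYP-D3(BJ)/def2-SVP in the gas phase. Every other level is a single point on those structures. How high is the barrier at the geometry's own level? What do the other levels give for it? By how much does each differ from the geometry's own?

I fix the convention now: what follows is electronic energy at B3LYP-D3(BJ)/def2-SVP in the gas phase wherever nothing else is named, with each barrier counted from the separated molecules.

I take the barriers, one functional after another, one basis set after another: keeping the structures of the saddle point and of the minima on both sides as B3LYP-D3(BJ)/def2-SVP gave them, the barrier in electronic energy above the separated molecules in the gas phase is 13.2 kcal/mol at B3LYP-D3(BJ)/def2-SVP, 16.3 kcal/mol at M06-2X/6-311+G(d,p), 19.7 kcal/mol at M06-2X/def2-TZVP, 12.4 kcal/mol at PBE0-D3(BJ)/def2-SVP and 16.1 kcal/mol at PBE0-D3(BJ)/def2-TZVP.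

Now the reaction energies. At the geometry's own level the ring closure comes with a -24.0 kcal/mol reaction energy in electronic energy between the separate, relaxed molecules of the two sides at B3LYP-D3(BJ)/def2-SVP in the gas phase. Next I note a -29.4 kcal/mol reaction energy in electronic energy between the separate, relaxed molecules of the two sides at M06-2X/6-311+G(d,p)//B3LYP-D3(BJ)/def2-SVP in the gas phase. Then comes a -25.5 kcal/mol reaction energy in electronic energy between the separate, relaxed molecules of the two sides at M06-2X/def2-TZVP//B3LYP-D3(BJ)/def2-SVP in the gas phase. The fourth level has a -31.8 kcal/mol reaction energy in electronic energy between the separate, relaxed molecules of the two sides at PBE0-D3(BJ)/def2-SVP//B3LYP-D3(BJ)/def2-SVP in the gas phase. The fifth has a -27.7 kcal/mol reaction energy in electronic energy between the separate, relaxed molecules of the two sides at PBE0-D3(BJ)/def2-TZVP//B3LYP-D3(BJ)/def2-SVP in the gas phase.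

Now the shifts of the barrier, in the same order. Going from B3LYP-D3(BJ)/def2-SVP to M06-2X/6-311+G(d,p)//B3LYP-D3(BJ)/def2-SVP, in electronic energy in the gas phase, raises the barrier, counted from the separated molecules, by 3.1 kcal/mol. Going from B3LYP-D3(BJ)/def2-SVP to M06-2X/def2-TZVP//B3LYP-D3(BJ)/def2-SVP, in electronic energy in the gas phase, raises the barrier, counted from the separated molecules, by 6.5 kcal/mol. Going from B3LYP-D3(BJ)/def2-SVP to PBE0-D3(BJ)/def2-SVP//B3LYP-D3(BJ)/def2-SVP, in electronic energy in the gas phase, moves the barrier, counted from the separated molecules, by 0.7 kcal/mol, which counts as about the same. Going from B3LYP-D3(BJ)/def2-SVP to PBE0-D3(BJ)/def2-TZVP//B3LYP-D3(BJ)/def2-SVP, in electronic energy in the gas phase, raises the barrier, counted from the separated molecules, by 3.0 kcal/mol.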